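Let's start with what sits around the reacting atoms. Here is the step as drawn: `C[S@@+:3]([CH2:4][CH:7]=[CH2:5])[CH-:6]C=O>>C[S:3][C@@H:6](C=O)[CH2:5][CH:7]=[CH2:4]`. S3 carries a formal positive charge and three carbon groups: a methyl group, the allyl chain through C4, and C6. C6 carries a formal negative charge, one hydrogen and a formyl group. Along the chain, C7 stands between the methylene C4 and the terminal methylene C5. On the right-hand side, C6 is bonded to S3, to its formyl group and to C5. So C5-C6 forms and C4-S3 breaks. In the same step, C7-C4 rises to a double bond and C5-C7 drops to a single bond.

As drawn, from left to right, this step is a [2,3]-sigmatropic rearrangement of an allylic sulfonium or ammonium ylide.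

We have one set of geometries for this step: the saddle point and the minima on both sides are optimised at B3LYP-D3(BJ)/def2-SVP, and every other level is a single point on those geometries. How high is the barrier at each level? And what does each move away from the geometry's own level do to the number? Unless something else is named, barriers are counted from the reactant at its lowest located minimum and given in electronic energy, in the gas phase, at B3LYP-D3(BJ)/def2-SVP.

We take the shifts on the board now, beginning with the dispersion term: at B3LYP-D3(BJ)/def2-SVP, in electronic energy, the D3(BJ) dispersion term moves the barrier, counted from the reactant at its lowest located minimum, by 0.6 kcal/mol: the two values count as about the same. Next, a second basis set on the same geometries: set against B3LYP-D3(BJ)/def2-SVP, B3LYP-D3(BJ)/def2-TZVP//B3LYP-D3(BJ)/def2-SVP moves the barrier, counted from the reactant at its lowest located minimum, by 0.5 kcal/mol: the two values count as about the same; both barriers are in electronic energy in the gas phase. Now a level with another functional and another basis set: set against B3LYP-D3(BJ)/def2-SVP, M06-2X/6-311+G(d,p)//B3LYP-D3(BJ)/def2-SVP raises the barrier, counted from the reactant at its lowest located minimum, by 4.2 kcal/mol; both barriers are in electronic energy in the gas phase. The same question goes to our last level: set against B3LYP-D3(BJ)/def2-SVP, ωB97X-D/6-311+G(d,p)//B3LYP-D3(BJ)/def2-SVP raises the barrier, counted from the reactant at its lowest located minimum, by 5.0 kcal/mol; both barriers are in electronic energy in the gas phase.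

Now the barriers themselves, in the same order. The calculation starts us off with a barrier of 12.0 kcal/mol in electronic energy above the reactant at its lowest located minimum at B3LYP-D3(BJ)/def2-SVP in the gas phase. With the dispersion term left out, we write down a barrier of 12.6 kcal/mol in electronic energy above the reactant at its lowest located minimum at B3LYP/def2-SVP//B3LYP-D3(BJ)/def2-SVP in the gas phase. The second basis set comes out with a barrier of 12.5 kcal/mol in electronic energy above the reactant at its lowest located minimum at B3LYP-D3(BJ)/def2-TZVP//B3LYP-D3(BJ)/def2-SVP in the gas phase. The next line on the board carries a barrier of 16.2 kcal/mol in electronic energy above the reactant at its lowest located minimum at M06-2X/6-311+G(d,p)//B3LYP-D3(BJ)/def2-SVP in the gas phase. The last line carries a barrier of 17.0 kcal/mol in electronic energy above the reactant at its lowest located minimum at ωB97X-D/6-311+G(d,p)//B3LYP-D3(BJ)/def2-SVP in the gas phase.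

What about the other end of the path, where C6 is bonded to C5? Again we keep the same order, and the computed values open with a reaction energy of -32.3 kcal/mol in electronic energy between the reactant and the product, each at its lowest located minimum at B3LYP-D3(BJ)/def2-SVP in the gas phase. Beside it we write a reaction energy of -33.2 kcal/mol in electronic energy between the reactant and the product, each at its lowest located minimum at B3LYP/def2-SVP//B3LYP-D3(BJ)/def2-SVP in the gas phase. The second basis set brings a reaction energy of -27.4 kcal/mol in electronic energy between the reactant and the product, each at its lowest located minimum at B3LYP-D3(BJ)/def2-TZVP//B3LYP-D3(BJ)/def2-SVP in the gas phase. Then comes a reaction energy of -34.5 kcal/mol in electronic energy between the reactant and the product, each at its lowest located minimum at M06-2X/6-311+G(d,p)//B3LYP-D3(BJ)/def2-SVP in the gas phase. The board closes with a reaction energy of -34.4 kcal/mol in electronic energy between the reactant and the product, each at its lowest located minimum at ωB97X-D/6-311+G(d,p)//B3LYP-D3(BJ)/def2-SVP in the gas phase.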